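Take `O=[N+]([O-])c1ccc([C:8]#[N+:6][N-:4][C:9](c2ccccc2)=[O:5])cc1>>O=[N+]([O-])c1ccc(-[c:8]2[o:5][c:9](-c3ccccc3)[n:4][n:6]2)cc1`. The one bond that has to form is C8-O5, and no bond has to break outright. Around it the drawing rearranges: C9-O5 drops to a single bond, N4-C9 rises to a double bond, and C8-N6, drawn triple on the left, is a bond of the ring on the right.

The step drawn here, read from left to right, is a ring closure of an N-acyl nitrile imine to a 1,3,4-oxadiazole.

What sits on the reacting atoms? C8 carries the nitrophenyl group and C9 the phenyl group. N6 bears the formal positive charge and N4 the formal negative one, while O5 is the carbonyl oxygen on C9. The chain runs from O5 through C9, N4 and N6 to C8, and its two ends are the atoms that have to meet. The product holds a five-membered ring.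

How far apart are the two ends at the saddle point? The optimised structure has C8-O5 measuring 2.31 Å at the transition state, against C8-O5 measuring 1.36 Å at the product end of the path.

How much bonding has developed there? Here charges are IAO charges and bond orders are Wiberg bond orders in the IAO basis, at B3LYP-D3(BJ)/def2-SVP. The new contact shows a C8-O5 bond order of 0.21 at the transition state, and C8-O5 has covered 16% of the way to its product bond order. Along the chain stand a C9-O5 bond order of 1.61, an N4-C9 bond order of 1.17 and a C8-N6 bond order of 2.18.

What happens to the charges on the two atoms that join? The reactant has a charge of 0.09 e on C8 at the reactant end of the path and a charge of -0.47 e on O5. The saddle point has a charge of 0.18 e on C8 at the transition state and a charge of -0.46 e on O5.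

Where does this structure lie between the two ends of the path? The saddle point is early, and along the path the bonds change in one stage.

How high is the climb to it? The level is B3LYP-D3(BJ)/def2-TZVP//B3LYP-D3(BJ)/def2-SVP in the gas phase and the energies are given in free energy (low modes after Grimme, 1 atm), unless something else is named; a barrier is counted from the minimum at the reactant end of the path. Reaching the saddle point takes a barrier in free energy (low modes after Grimme, 1 atm) above the minimum at the reactant end of the path at B3LYP-D3(BJ)/def2-TZVP//B3LYP-D3(BJ)/def2-SVP in the gas phase that comes to 6.5 kcal/mol.

Where does the step end? The path finishes with a reaction energy of -29.6 kcal/mol in free energy (low modes after Grimme, 1 atm) between the minima at the two ends of the path at B3LYP-D3(BJ)/def2-TZVP//B3LYP-D3(BJ)/def2-SVP in the gas phase. On the same geometries the more reliable ωB97M-V/def2-TZVP puts this step's reaction energy about 10 kcal/mol lower than B3LYP-D3(BJ)/def2-TZVP does, which would make it about -40 kcal/mol in free energy.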